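The ring to keep in mind is the one of six reacting atoms at the saddle point of `C/[CH:2]=[CH:6]\[CH:4]=[CH2:7].C/[N:1]=[CH:8]/C1CC1>>C[C@H:2]1[CH:6]=[CH:4][CH2:7][C@H:8](C2CC2)[N:1]1C`: C2, C6, C4, C7, C8 and N1. Going round it, C2, C6, C4 and C7 belong to the diene `[CH2:7]=[CH:4]/[CH:6]=[CH:2]\C`, with a methyl group on C2 and a methylene end at C7. The other molecule, `C/[N:1]=[CH:8]/C1CC1`, has its double bond between N1 and C8, a methyl group on N1 and a cyclopropyl group on C8.

Two bonds form, C7-C8 and C2-N1. C4-C6 rises to a double bond. C7-C4 drops to a single bond, C6-C2 drops to a single bond, and C8-N1 drops to a single bond. The drawn product `C[C@H]1C=CC[C@H](C2CC2)N1C` holds a six-membered ring with one nitrogen in it. The step drawn here, read from left to right, is a hetero-Diels-Alder reaction of a diene with a heterodienophile. The saddle point has endo shape, with the cyclopropyl group as the reference group.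

The saddle point and the minima on both sides were optimised at B3LYP-D3(BJ)/def2-SVP. Every other level here, M06-2X/def2-TZVP and ωB97X-D/6-311+G(d,p), is a single point on those geometries. What does leaving the geometry's own level do to the barrier, and in which direction? How high is the barrier at each level? And what becomes of the reaction energy?

Convention for these notes: here the level is B3LYP-D3(BJ)/def2-SVP in the gas phase, energies are told in electronic energy and a barrier is measured from the separated molecules, save where something else is named.

The shifts come one level at a time. From B3LYP-D3(BJ)/def2-SVP to M06-2X/def2-TZVP//B3LYP-D3(BJ)/def2-SVP the barrier, counted from the separated molecules, rises by 5.7 kcal/mol; both barriers are in electronic energy in the gas phase. For the remaining level, from B3LYP-D3(BJ)/def2-SVP to ωB97X-D/6-311+G(d,p)//B3LYP-D3(BJ)/def2-SVP the barrier, counted from the separated molecules, rises by 5.8 kcal/mol; both barriers are in electronic energy in the gas phase.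

Now the barriers themselves, starting from the geometry's own level. The saddle point lies at a 29.8 kcal/mol barrier in electronic energy above the separated molecules at B3LYP-D3(BJ)/def2-SVP in the gas phase. The next entry in my notes is a 35.5 kcal/mol barrier in electronic energy above the separated molecules at M06-2X/def2-TZVP//B3LYP-D3(BJ)/def2-SVP in the gas phase. The remaining entry is a 35.6 kcal/mol barrier in electronic energy above the separated molecules at ωB97X-D/6-311+G(d,p)//B3LYP-D3(BJ)/def2-SVP in the gas phase.

Then the two ends of the step, in the same order of levels.

The calculation has a -30.3 kcal/mol reaction energy in electronic energy between the separate, relaxed molecules of the two sides at B3LYP-D3(BJ)/def2-SVP in the gas phase. Written down beside it goes a -30.4 kcal/mol reaction energy in electronic energy between the separate, relaxed molecules of the two sides at M06-2X/def2-TZVP//B3LYP-D3(BJ)/def2-SVP in the gas phase. The list closes with a -32.7 kcal/mol reaction energy in electronic energy between the separate, relaxed molecules of the two sides at ωB97X-D/6-311+G(d,p)//B3LYP-D3(BJ)/def2-SVP in the gas phase.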